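Let us begin with the drawing and the groups on the reacting atoms: `O=[C:6]=[C:7](F)F.CC[C:3]#[C:4]C(=O)C(F)(F)F>>CC[C:3]1=[C:4](C(=O)C(F)(F)F)[C:7](F)(F)[C:6]1=O`. Partner A is `O=[C:6]=[C:7](F)F`, which bears C6 and C7, and partner B is `CC[C:3]#[C:4]C(=O)C(F)(F)F`, which bears C3 and C4. Look at partner A: C6 carries the oxygen, and C7 carries two fluorines. Now look at partner B: C3 carries an ethyl group, and C4 carries a carbonyl group that ends in a trifluoromethyl group.

The step drawn here, read from left to right, is a [2+2] cycloaddition of a ketene with an alkyne to a cyclobutenone.

What has to change? Two bonds form, C7-C4 and C6-C3. C7-C6 drops to a single bond, and C3-C4 goes from a triple bond to a double bond. The product holds a four-membered ring. That leaves you with some open questions. Which pair of frontier orbitals lies closer? Do the two new bonds grow in step, or does one run ahead? What does the whole change cost?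

Take the orbitals to begin with. Between these two partners, the gap from the HOMO of partner B to the LUMO of partner A at B3LYP-D3(BJ)/def2-SVP, 5.2 eV, is larger than the gap from the HOMO of partner A to the LUMO of partner B at B3LYP-D3(BJ)/def2-SVP, 4.2 eV.

Now move to the transition state. How long are the new bonds there? The optimised saddle point has 2.75 Å for C7-C4 and 2.03 Å for C6-C3 at the transition state. Set that beside C7-C4 at 1.53 Å at the product end of the path and C6-C3 at 1.51 Å.

How far has each bond come? By bond order is meant the Wiberg bond order in the IAO basis, by charge the IAO charge, at B3LYP-D3(BJ)/def2-SVP. You can read a C7-C4 bond order of 0.07 at the transition state and a C6-C3 bond order of 0.30. C7-C4 has made 7% of its change in bond order, while C6-C3 has made 30% of its change in bond order. As for the sequence, along the path C6-C3 changes before C7-C4. What shape does the path have? The path runs in two stages through a single transition state, with no minimum between them. And where does the saddle point lie between the two ends? The two forming bonds have made 18% of their change in bond order on average at the transition state, and the saddle point is early.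

How high is the climb, then? What follows is electronic energy at M06-2X/def2-TZVP on geometries from B3LYP-D3(BJ)/def2-SVP in the gas phase, with each barrier counted from the complex of the two partners, wherever nothing else is named. The calculation gives a barrier of 13.5 kcal/mol at M06-2X/def2-TZVP//B3LYP-D3(BJ)/def2-SVP in the gas phase, in electronic energy, above the complex of the two partners.

What does it cost to bend each partner into shape? The electronic distortion energy of partner A at B3LYP-D3(BJ)/def2-SVP in the gas phase, 13.2 kcal/mol, is larger than that of partner B, 3.2 kcal/mol. The 13.2 kcal/mol of electronic energy to distort partner A, the 3.2 kcal/mol of electronic energy to distort partner B and the electronic interaction energy of -12.0 kcal/mol between them add up to the barrier of 4.4 kcal/mol in electronic energy above the separated molecules at B3LYP-D3(BJ)/def2-SVP in the gas phase.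

Where does the step end? The path closes with a -63.4 kcal/mol reaction energy at M06-2X/def2-TZVP//B3LYP-D3(BJ)/def2-SVP in the gas phase, in electronic energy, between the minima at the two ends of the path.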